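`CC[N:6]=[N+:2]=[N-:4].N#C[C:8](C#N)=[CH2:9]>>CC[N:6]1[N:2]=[N:4][CH2:9][C:8]1(C#N)C#N`

`Clc1cccc([N:6]=[N+:2]=[N-:4])c1.N#C[C:8](C#N)=[CH2:9]>>N#C[C:8]1(C#N)[N:6](c2cccc(Cl)c2)[N:2]=[N:4][CH2:9]1`

Read from left to right, both reactions drawn here are of one class: each is a 1,3-dipolar cycloaddition of an azide to an alkene.

The ethyl member and the 3-chlorophenyl member share one alkene and one set of bond changes. That alkene has a carbon-carbon double bond, C8-C9: C8 carries two cyano groups, and C9 is a methylene end with two hydrogens. The other partner in each member is an organic azide, an unbranched chain of three nitrogens, N6, N2 and N4, in which N2 carries a formal positive charge and N4 a formal negative charge. Two bonds form between the partners: N6-C8 and N4-C9. C8-C9 drops to a single bond, and N6-N2 drops to a single bond as well. No bond is drawn as breaking.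

The one group that is changed stands on N6, an atom that takes on a new bond. In the ethyl member, N6 carries an ethyl group, joined through its methylene carbon. In the 3-chlorophenyl member, N6 carries a benzene ring, joined directly through a ring carbon, with a chlorine atom in the meta position to that carbon.

Each product is a five-membered ring that runs through N6, N2, N4, C9 and C8, with a double bond between N2 and N4. C8 keeps both cyano groups, and N6 keeps the ethyl group in the one product and the 3-chlorophenyl group in the other.

Two barriers that lie 1.0 kcal/mol or less apart count as too close to call; the energies at both levels rest on the geometries optimised at B3LYP-D3(BJ)/def2-SVP; the numbers compared are electronic energies in the gas phase; either member's barrier starts from the separated molecules.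

The ethyl member's barrier stands at 9.8 kcal/mol and the 3-chlorophenyl member's at 11.2 kcal/mol at B3LYP-D3(BJ)/def2-SVP; the ethyl member's is the lower by 1.4 kcal/mol.

The ethyl member comes to a barrier of 15.9 kcal/mol at ωB97M-V/def2-TZVP, the 3-chlorophenyl member to one of 18.2 kcal/mol; between the two lies a gap of 2.3 kcal/mol, the ethyl member being the lower.

The change from B3LYP-D3(BJ)/def2-SVP to ωB97M-V/def2-TZVP moves the ethyl member's barrier by +6.1 kcal/mol and the 3-chlorophenyl member's by +7.0 kcal/mol: the gap (the 3-chlorophenyl member's barrier less the ethyl member's) goes from +1.4 kcal/mol to +2.3 kcal/mol and so moves by 0.9 kcal/mol.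

Over 648 counted pairs, made of 640 reactions of this class, the median size of a barrier's move is 6.3 kcal/mol, that of a gap's move 0.4 kcal/mol; 0.8 kcal/mol or less is the move of eight gaps in ten; the order that is called at B3LYP-D3(BJ)/def2-SVP, in 382 pairs, stands at ωB97M-V/def2-TZVP in 328, is turned round in none and is too close to call in 54; this pair is one of those counted.

With a further pair of the class in view, carry the gap over from B3LYP-D3(BJ)/def2-SVP to ωB97M-V/def2-TZVP unchanged and allow 0.8 kcal/mol, which covers eight cases of ten; the barriers themselves move at least twice as far: 6.3 kcal/mol in the median against 0.4 kcal/mol; what is counted is what the change of level does to a pair's gap, not the error of either level.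

This pair's own move of the gap, 0.9 kcal/mol, lies beyond the 0.8 kcal/mol that covers eight cases of ten; the ethyl member has the lower barrier at B3LYP-D3(BJ)/def2-SVP and at ωB97M-V/def2-TZVP alike: the order holds.

How often such an estimate holds was counted on some computed cases of the class; for further cases it may hold less often.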